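In `C[N:4]([SiH3:9])[C:1](c1ccc(Br)cc1)=[O:8]>>C/[N:4]=[C:1](\c1ccc(Br)cc1)[O:8][SiH3:9]`, Si9-O8 has to form and Si9-N4 has to break. The silyl group starts on N4, which also carries a methyl group, and ends on O8. Both of these atoms are bonded to C1, which carries the bromophenyl ring. C1-O8 drops to a single bond. N4-C1 rises to a double bond. As drawn, from left to right, this step is a 1,3-shift of a silyl group from nitrogen to oxygen.

Where do the structures come from? The saddle point and the minima on both sides were optimised at B3LYP-D3(BJ)/def2-SVP, and every other level in this account is a single point on those geometries. Three questions are open. How high is the barrier at each level? What reaction energy does each level give? How far does each barrier stand from the value at the geometry's own level?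

Take the height of the barrier. Unless something else is named, barriers are counted from the reactant at its lowest located minimum and given in electronic energy, in the gas phase, at B3LYP-D3(BJ)/def2-SVP. The passage of the silyl group from N4 to O8 costs a barrier of 11.7 kcal/mol at B3LYP-D3(BJ)/def2-SVP in the gas phase, in electronic energy, above the reactant at its lowest located minimum. The first of the single points brings a barrier of 10.7 kcal/mol at B3LYP/def2-SVP//B3LYP-D3(BJ)/def2-SVP in the gas phase, in electronic energy, above the reactant at its lowest located minimum. Next in the series stands a barrier of 10.3 kcal/mol at PBE0-D3(BJ)/def2-SVP//B3LYP-D3(BJ)/def2-SVP in the gas phase, in electronic energy, above the reactant at its lowest located minimum. Another functional enters with a barrier of 12.0 kcal/mol at ωB97X-D/def2-SVP//B3LYP-D3(BJ)/def2-SVP in the gas phase, in electronic energy, above the reactant at its lowest located minimum. Another basis set then brings a barrier of 11.0 kcal/mol at ωB97X-D/def2-TZVP//B3LYP-D3(BJ)/def2-SVP in the gas phase, in electronic energy, above the reactant at its lowest located minimum.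

What of the other end of the path, the product with the silyl group on O8? The step comes with a reaction energy of 4.7 kcal/mol at B3LYP-D3(BJ)/def2-SVP in the gas phase, in electronic energy, between the reactant and the product, each at its lowest located minimum. The first single point yields a reaction energy of 3.7 kcal/mol at B3LYP/def2-SVP//B3LYP-D3(BJ)/def2-SVP in the gas phase, in electronic energy, between the reactant and the product, each at its lowest located minimum. The next brings a reaction energy of 5.9 kcal/mol at PBE0-D3(BJ)/def2-SVP//B3LYP-D3(BJ)/def2-SVP in the gas phase, in electronic energy, between the reactant and the product, each at its lowest located minimum. The series continues with a reaction energy of 6.1 kcal/mol at ωB97X-D/def2-SVP//B3LYP-D3(BJ)/def2-SVP in the gas phase, in electronic energy, between the reactant and the product, each at its lowest located minimum. It closes with a reaction energy of 4.1 kcal/mol at ωB97X-D/def2-TZVP//B3LYP-D3(BJ)/def2-SVP in the gas phase, in electronic energy, between the reactant and the product, each at its lowest located minimum.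

How far, then, does each barrier stand from the value at the geometry's own level? Take the levels in the order used so far. With B3LYP-D3(BJ)/def2-SVP as the reference, PBE0-D3(BJ)/def2-SVP//B3LYP-D3(BJ)/def2-SVP gives a barrier, counted from the reactant at its lowest located minimum, that is 1.4 kcal/mol lower, in electronic energy in the gas phase. Next in the series, with B3LYP-D3(BJ)/def2-SVP as the reference, ωB97X-D/def2-SVP//B3LYP-D3(BJ)/def2-SVP moves the barrier, counted from the reactant at its lowest located minimum, by no more than 0.3 kcal/mol, in electronic energy in the gas phase: the two values count as about the same. For the last level of the series, with B3LYP-D3(BJ)/def2-SVP as the reference, ωB97X-D/def2-TZVP//B3LYP-D3(BJ)/def2-SVP moves the barrier, counted from the reactant at its lowest located minimum, by no more than 0.7 kcal/mol, in electronic energy in the gas phase: the two values count as about the same.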